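Bonds to keep track of in `C/[C:5](=[CH:4]/[CH:8]=[N:6]/C(F)(F)F)[O:3][SiH:1](C)C>>C[C:5](/[CH:4]=[CH:8]\[N:6](C(F)(F)F)[SiH:1](C)C)=[O:3]`: N6-Si1 forms, O3-Si1 breaks. As drawn, from left to right, this step is a 1,5-shift of a silyl group from oxygen to nitrogen.

Reactant: an open chain, with no ring anywhere. C5 bears a methyl group and O3, and it is double-bonded to C4. C4 carries one hydrogen and is singly bonded to C8. C8 also carries one hydrogen and is double-bonded to N6. That makes O3-C5-C4-C8-N6 a chain of five atoms with single and double bonds alternating along it. O3 is bonded to C5 and Si1 and to nothing else. Si1 bears two methyl groups and one hydrogen, and all three stay on silicon on both sides of the arrow. N6 bears the trifluoromethyl group, which stays there. As drawn, O3 and C8 stand cis across the C4-C5 double bond, and C4 and the trifluoromethyl group stand trans across the N6-C8 double bond. Neither side has a formal charge, and Si1 has four bonds on both sides.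

Now the four bonds along the chain. C4-C5 drops to a single bond. C8-C4 rises to a double bond. C5-O3 rises to a double bond. N6-C8 drops to a single bond.

New in the product: O3 is a carbonyl oxygen on C5 with no silicon on it, N6 bears C8, the trifluoromethyl group and Si1, and C5 and N6 stand cis across the C4-C8 double bond.

B3LYP-D3(BJ)/def2-SVP, gas phase, for energies, geometries and harmonic frequencies alike; in this class one molecule passes through the saddle point, and both barriers count from the reactant at its lowest located minimum. Zero-point energy is what a molecule's vibrations keep at absolute zero; a barrier takes in its change from starting point to saddle point. The barrier goes from 8.5 kcal/mol in electronic energy to 8.7 kcal/mol with zero-point energy: by +0.2 kcal/mol. Over 46 counted reactions of the class: a median of +0.5 kcal/mol, +0.3 kcal/mol to +0.9 kcal/mol for four in five. Adding 0.5 kcal/mol to the electronic barrier of each of these reactions gave the one with zero-point energy to within 0.4 kcal/mol in at least four cases in five: the margin to keep. For this reaction the sum is 9.0 kcal/mol, the computed barrier 8.7 kcal/mol: a gap of 0.3 kcal/mol, inside the margin.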